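I start with two partners and a choice of how to join them. One is `C[C:3]#[N+:1][CH2-:9]`, with the positive charge drawn on N1, the negative charge on the methylene end C9, and a methyl group on C3. The other is `C/[CH:6]=[CH:2]/C1CCC1`, with a double bond between C6, which carries a methyl group, and C2, which carries a cyclobutyl ring. The first partner offers two ends, C3 and C9, and the double bond offers two carbons. That leaves two ways to pair them.

Path 1 joins C3 to C6 and C9 to C2: `C[C:3]#[N+:1][CH2-:9].C/[CH:6]=[CH:2]/C1CCC1>>C[C:3]1=[N:1][CH2:9][C@@H:2](C2CCC2)[C@@H:6]1C`. Path 2 swaps the pairing and joins C3 to C2 and C9 to C6: `C[C:3]#[N+:1][CH2-:9].C/[CH:6]=[CH:2]/C1CCC1>>C[C:3]1=[N:1][CH2:9][C@@H:6](C)[C@@H:2]1C1CCC1`. On each path two bonds form, N1-C3 drops from a triple to a double bond, and C2-C6 drops to a single bond. Each product is a five-membered ring holding one nitrogen. On path 1 the cyclobutyl ring ends up on C2 beside C9; on path 2 it ends up on C2 beside C3.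

For a synthetic chemist the open questions are plain. How far apart are the reacting carbons at each transition state? Which pairing has the smaller barrier, if either does? And what, if anything, tells the two transition states apart?

A word on terms: by bond order is meant the Wiberg bond order in the IAO basis, by charge the IAO charge, at B3LYP-D3(BJ)/def2-SVP. Take path 1 up to its saddle point, where the optimised structure has lengths of 2.40 Å for C3-C6 and 2.53 Å for C9-C2 at the transition state of path 1. Path 2 shows lengths of 2.42 Å for C3-C2 and 2.50 Å for C9-C6 at the transition state of path 2.

Now the height of each pass. Unless something else is named, barriers are counted from the separated molecules and given in electronic energy, in the gas phase, at ωB97M-V/def2-TZVP//B3LYP-D3(BJ)/def2-SVP. Setting the two paths side by side, the barrier in electronic energy above the separated molecules at ωB97M-V/def2-TZVP//B3LYP-D3(BJ)/def2-SVP in the gas phase on path 2, 8.4 kcal/mol, and that on path 1, 8.3 kcal/mol, are about the same. The gap comes out plainly: the barrier in electronic energy above the separated molecules at ωB97M-V/def2-TZVP//B3LYP-D3(BJ)/def2-SVP in the gas phase of path 1 and that of path 2 lie 0.1 kcal/mol apart, which counts as about the same. As for a verdict, path 1 and path 2 lie too close to name a winner.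

What can still be read from the two transition states? Is one new bond ahead of its partner on either path? On that point, at the transition state of path 1, C3-C6 and C9-C2 are about equally far along, and at the transition state of path 2, C9-C6 and C3-C2 are about equally far along. And where along the reaction do they stand? Here the transition state is early in both paths.

Then the charges on the two ends of the partner that holds N1. The two paths are about the same in the charge on C3 and the charge on C9, all at the transition state. The two carbons of the double bond are the atoms that swap roles between the paths. Path 1 has C6 with a charge of -0.14 e at the transition state of path 1 and C2 with a charge of -0.18 e. Path 2 has C6 with a charge of -0.16 e at the transition state of path 2 and C2 with a charge of -0.15 e.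

And what of the two ring products? The reaction energy in electronic energy between the separate, relaxed molecules of the two sides at ωB97M-V/def2-TZVP//B3LYP-D3(BJ)/def2-SVP in the gas phase on path 2, -77.4 kcal/mol, and that on path 1, -77.4 kcal/mol, are about the same. A last look at the two barriers, now at the level used for the geometries: the barrier in electronic energy above the separated molecules at B3LYP-D3(BJ)/def2-SVP in the gas phase on path 2, 5.5 kcal/mol, and that on path 1, 5.3 kcal/mol, are about the same.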